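`CC(=O)O/[CH:9]=[CH:2]/[CH:4]=[CH2:7].c1coc(C[CH:6]=[O:3])c1`

Study note on one step, starting from the drawing. C9 carries the ester oxygen of an acetate group and is double-bonded to C2. C4 and C7 make up the other double bond, with C7 a bare methylene end. C6 is an aldehyde carbon, double-bonded to O3, and its other neighbour is a methylene linked to a furan ring. The reaction as drawn is `CC(=O)O/[CH:9]=[CH:2]/[CH:4]=[CH2:7].c1coc(C[CH:6]=[O:3])c1>>CC(=O)O[C@@H:9]1[CH:2]=[CH:4][CH2:7][C@H:6](Cc2ccco2)[O:3]1`.

As drawn, from left to right, this step is a hetero-Diels-Alder reaction of a diene with a heterodienophile.

C7-C6 forms and C9-O3 forms. C2-C9 drops to a single bond, C4-C2 rises to a double bond, C7-C4 drops to a single bond, and C6-O3 drops to a single bond. The drawn product is a ring of six atoms. The transition state is endo, and its reacting atoms form a ring of six atoms.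

The forecaster reasoned that an uncatalyzed aldehyde was a poor partner next to an activated alkene. It thought that the carbonyl pi bond was strong and weakly polarized by its alkyl substituent. It expected the only real activation to come from the donor oxygen on the diene. The barrier should then sit clearly above that of an all-carbon case. For the energy of the step, the forecaster reasoned that two pi bonds were traded for two new sigma bonds. The forecaster judged a carbonyl pi bond less rewarding to give up than an alkene pi bond. The two oxygens on C9 should add some stabilization, and the step should run downhill by noticeably less than an all-carbon one.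

Now the numbers. What follows is electronic energy at ωB97M-V/def2-TZVP on geometries from B3LYP-D3(BJ)/def2-SVP in the gas phase, with each barrier counted from the separated molecules, wherever nothing else is named. The calculation gives a barrier of 18.1 kcal/mol at ωB97M-V/def2-TZVP//B3LYP-D3(BJ)/def2-SVP in the gas phase, in electronic energy, above the separated molecules. The blind forecast of 27.0 kcal/mol for the barrier in electronic energy above the separated molecules at ωB97M-V/def2-TZVP//B3LYP-D3(BJ)/def2-SVP in the gas phase was 8.9 kcal/mol too high.

Next, the same saddle point in other kinds of energy, starting from that bare electronic value. Zero-point energy brings a barrier of 20.3 kcal/mol at ωB97M-V/def2-TZVP//B3LYP-D3(BJ)/def2-SVP in the gas phase, in electronic energy with zero-point energy, above the separated molecules. Enthalpy comes to a barrier of 19.3 kcal/mol at ωB97M-V/def2-TZVP//B3LYP-D3(BJ)/def2-SVP in the gas phase, in enthalpy, above the separated molecules. Free energy brings a barrier of 34.2 kcal/mol at ωB97M-V/def2-TZVP//B3LYP-D3(BJ)/def2-SVP in the gas phase, in free energy (harmonic, 1 atm), above the separated molecules. Treating the low modes after Grimme gives a barrier of 35.2 kcal/mol at ωB97M-V/def2-TZVP//B3LYP-D3(BJ)/def2-SVP in the gas phase, in free energy (low modes after Grimme, 1 atm), above the separated molecules.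

A standard state is the reference to which a free energy is referred; for dissolved species it is a fixed molarity and for gases a fixed pressure. The harmonic treatment on the molar footing gives a barrier of 32.3 kcal/mol at ωB97M-V/def2-TZVP//B3LYP-D3(BJ)/def2-SVP in the gas phase, in free energy (harmonic, 1 M), above the separated molecules. The Grimme treatment on that footing gives a barrier of 33.3 kcal/mol at ωB97M-V/def2-TZVP//B3LYP-D3(BJ)/def2-SVP in the gas phase, in free energy (low modes after Grimme, 1 M), above the separated molecules.

Now the geometries stay put and the method changes. With the saddle point and the minima on both sides kept as optimised at B3LYP-D3(BJ)/def2-SVP, the barrier in electronic energy above the separated molecules in the gas phase comes to 13.7 kcal/mol at B3LYP-D3(BJ)/def2-SVP, 22.1 kcal/mol at B3LYP/6-31G(d), 11.8 kcal/mol at PBE0-D3(BJ)/def2-SVP, 19.7 kcal/mol at ωB97X-D/def2-TZVP and 18.1 kcal/mol at ωB97M-V/def2-TZVP. Set against the geometry's own level, going from B3LYP-D3(BJ)/def2-SVP to B3LYP/6-31G(d)//B3LYP-D3(BJ)/def2-SVP, in electronic energy in the gas phase, raises the barrier, counted from the separated molecules, by 8.4 kcal/mol. For the second hybrid, going from B3LYP-D3(BJ)/def2-SVP to PBE0-D3(BJ)/def2-SVP//B3LYP-D3(BJ)/def2-SVP, in electronic energy in the gas phase, lowers the barrier, counted from the separated molecules, by 1.9 kcal/mol. The last comparison is this: going from B3LYP-D3(BJ)/def2-SVP to ωB97X-D/def2-TZVP//B3LYP-D3(BJ)/def2-SVP, in electronic energy in the gas phase, raises the barrier, counted from the separated molecules, by 6.0 kcal/mol.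

Finally, where the step leads. The step ends with a reaction energy of -28.2 kcal/mol at B3LYP-D3(BJ)/def2-SVP in the gas phase, in electronic energy, between the minima at the two ends of the path. It shows a reaction energy of -31.3 kcal/mol at ωB97M-V/def2-TZVP//B3LYP-D3(BJ)/def2-SVP in the gas phase, in electronic energy, between the minima at the two ends of the path. It also shows a reaction energy of -35.3 kcal/mol at ωB97M-V/def2-TZVP//B3LYP-D3(BJ)/def2-SVP in the gas phase, in electronic energy, between the separate, relaxed molecules of the two sides. The blind forecast of -18.0 kcal/mol for the reaction energy in electronic energy between the separate, relaxed molecules of the two sides at ωB97M-V/def2-TZVP//B3LYP-D3(BJ)/def2-SVP in the gas phase was 17.3 kcal/mol too high.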